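Question: how high is the barrier of the step below, and how far does that number depend on the way it is computed?

The step is drawn as `CO[C:1]([C+:5](F)[CH:6]=[CH2:3])=[CH2:4]>>CO[C:1]1=[C:5](F)[CH+:6][CH2:3][CH2:4]1`. In the reactant, C5 carries the formal positive charge and the fluorine. One neighbour of C5 is C1, which bears the methoxy group and is double-bonded to the methylene end C4. The other neighbour is C6, a CH group double-bonded to the methylene end C3. The two methylene ends are the atoms that must meet. C3-C4 forms in this step, while C3-C6 drops to a single bond and C1-C4 drops to a single bond. One bond forms and none breaks. The product contains a ring of five carbon atoms. In that ring, the methoxy group and the fluorine stand on the two carbons of the double bond, and the formal positive charge stands on C6.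

As drawn, from left to right, this step is a 4 pi electrocyclic ring closure of a pentadienyl cation.

How high is the saddle point between these two minima, and how does that figure respond to the level of theory and to the medium?

What follows is electronic energy at ωB97M-V/def2-TZVP on geometries from B3LYP-D3(BJ)/def2-SVP in the gas phase, with each barrier counted from the reactant at its lowest located minimum, wherever nothing else is named. The step faces an 11.5 kcal/mol barrier above the reactant at its lowest located minimum, in electronic energy at ωB97M-V/def2-TZVP//B3LYP-D3(BJ)/def2-SVP in the gas phase.

What do the other levels give for this same saddle point? The barrier in electronic energy above the reactant at its lowest located minimum in the gas phase, always with the saddle point and the minima on both sides as optimised at B3LYP-D3(BJ)/def2-SVP, comes to 13.5 kcal/mol at B3LYP-D3(BJ)/def2-SVP, 13.2 kcal/mol at M06-2X/6-311+G(d,p), 10.0 kcal/mol at PBE0-D3(BJ)/def2-TZVP, 11.6 kcal/mol at ωB97X-D/def2-TZVP and 11.5 kcal/mol at ωB97M-V/def2-TZVP.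

How does each one compare with the level that supplied the geometries? Taking that level as the reference, in electronic energy in the gas phase, the change from B3LYP-D3(BJ)/def2-SVP to M06-2X/6-311+G(d,p)//B3LYP-D3(BJ)/def2-SVP moves the barrier, counted from the reactant at its lowest located minimum, by 0.3 kcal/mol: the two values count as about the same. A second comparison finds that in electronic energy in the gas phase, the change from B3LYP-D3(BJ)/def2-SVP to PBE0-D3(BJ)/def2-TZVP//B3LYP-D3(BJ)/def2-SVP lowers the barrier, counted from the reactant at its lowest located minimum, by 3.5 kcal/mol, and a third that in electronic energy in the gas phase, the change from B3LYP-D3(BJ)/def2-SVP to ωB97X-D/def2-TZVP//B3LYP-D3(BJ)/def2-SVP lowers the barrier, counted from the reactant at its lowest located minimum, by 1.9 kcal/mol.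

What happens to the barrier once a continuum surrounds the cation? In the calculation, two treatments of acetonitrile come up for comparison: at B3LYP-D3(BJ)/def2-SVP, in electronic energy, a conductor-like polarizable continuum model of acetonitrile in place of the gas phase lowers the barrier, counted from the reactant at its lowest located minimum, by 3.4 kcal/mol, and at B3LYP-D3(BJ)/def2-SVP, in electronic energy, the SMD (solvation model based on density) continuum model of acetonitrile in place of the gas phase lowers the barrier, counted from the reactant at its lowest located minimum, by 4.3 kcal/mol. The same pair of treatments applies to toluene: at B3LYP-D3(BJ)/def2-SVP, in electronic energy, a conductor-like polarizable continuum model of toluene in place of the gas phase lowers the barrier, counted from the reactant at its lowest located minimum, by 1.9 kcal/mol, and at B3LYP-D3(BJ)/def2-SVP, in electronic energy, the SMD (solvation model based on density) continuum model of toluene in place of the gas phase lowers the barrier, counted from the reactant at its lowest located minimum, by 2.2 kcal/mol.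

Where does the step lead? It ends in the five-membered ring cation. The step has a -35.8 kcal/mol reaction energy between the minima at the two ends of the path, in electronic energy at B3LYP-D3(BJ)/def2-SVP in the gas phase. It also has a -39.3 kcal/mol reaction energy between the minima at the two ends of the path, in electronic energy at ωB97M-V/def2-TZVP//B3LYP-D3(BJ)/def2-SVP in the gas phase.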